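One molecule is drawn as `O=C1CC[N+:7](=[CH2:1])[N-:6]1`, a five-membered ring that holds a carbonyl group, two methylene groups and two linked nitrogens. N7 carries the formal positive charge and a double bond to the methylene carbon C1, which stands outside the ring. N6 carries the formal negative charge and stands directly beside the carbonyl carbon. One reacting end thus bears two hydrogens, and the other bears a carbonyl group.

The second molecule is `c1cncc([C:3]#[CH:4])c1`, an alkyne with a pyridine ring on one end. C3 carries that ring, and C4 carries a single hydrogen.

Which bonds have to change? C1 and N6 are the two ends that take up the alkyne, and C3 and C4 are the two carbons on offer. Two bonds form on either path, and the paths differ in which alkyne carbon goes to which end. One pairing is `O=C1CC[N+:7](=[CH2:1])[N-:6]1.c1cncc([C:3]#[CH:4])c1>>O=C1CC[N:7]2[CH2:1][CH:4]=[C:3](c3cccnc3)[N:6]12`: C1-C4 forms, N6-C3 forms, and the ring-bearing carbon ends up on nitrogen. This is the substituted carbon at nitrogen path. The other pairing is `O=C1CC[N+:7](=[CH2:1])[N-:6]1.c1cncc([C:3]#[CH:4])c1>>O=C1CC[N:7]2[CH2:1][C:3](c3cccnc3)=[CH:4][N:6]12`: C1-C3 forms, N6-C4 forms, and the ring-bearing carbon ends up beside the former methylene carbon. This is the substituted carbon at carbon path. On both, C1-N7 drops to a single bond and C3-C4 drops to a double bond. The two products are the isomers `O=C1CCN2CC=C(c3cccnc3)N12` and `O=C1CCN2CC(c3cccnc3)=CN12`, which differ in the neighbour of the ring-bearing carbon.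

Which pairing would one pick from the drawings alone? The forecaster reasoned that C1 would be the electrophilic and polarizable end of its molecule. It thought that N6 would hold the bulk of the negative charge but a small share of the bonding frontier orbital; the latter is mistaken, since in an azomethine imine like this one the end nitrogen has the larger HOMO coefficient. The forecaster assumed that the pyridyl ring would concentrate the frontier orbitals of the alkyne on C4. On the forecaster's premises, joining the two largest coefficients would then mean C1 with C4 and C3 with N6. The other pairing was thought to mismatch the coefficients. The forecaster argued that the ring would also sit badly beside the methylene end. The forecaster expected that the substituted carbon at nitrogen path would have the lower barrier. It guessed a definite gap between the two barriers.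

For the energies that come next, unless the sentence names something else, read every energy as electronic energy at ωB97M-V/def2-TZVP on geometries from B3LYP-D3(BJ)/def2-SVP in the gas phase and every barrier as measured from the separated molecules. The blind forecast that the substituted carbon at nitrogen path would have the lower barrier holds: the barrier in electronic energy above the separated molecules at ωB97M-V/def2-TZVP//B3LYP-D3(BJ)/def2-SVP in the gas phase on the substituted carbon at nitrogen path, 8.2 kcal/mol, is lower than that on the substituted carbon at carbon path, 10.2 kcal/mol. As to the size of the gap, the blind forecast of 3.0 kcal/mol for the gap by which the substituted carbon at nitrogen path would lie below the other, both barriers taken in electronic energy above the separated molecules at ωB97M-V/def2-TZVP//B3LYP-D3(BJ)/def2-SVP in the gas phase, came out 1.0 kcal/mol too large, which counts as a hit.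

Where does that leave the two paths? The substituted carbon at nitrogen path is favoured over the substituted carbon at carbon path, of the paths computed. In figures, the barrier in electronic energy above the separated molecules at ωB97M-V/def2-TZVP//B3LYP-D3(BJ)/def2-SVP in the gas phase of the substituted carbon at carbon path lies 2.0 kcal/mol above that of the substituted carbon at nitrogen path.

What do the two saddle points look like? The optimised structure on one path has 2.11 Å for C1-C4 and 2.52 Å for N6-C3 at the transition state of the substituted carbon at nitrogen path. Its counterpart shows 2.28 Å for C1-C3 and 2.13 Å for N6-C4 at the transition state of the substituted carbon at carbon path.

How far has each new bond come at those points? Bond order offers a second measure, and by bond order is meant the Wiberg bond order in the IAO basis, at B3LYP-D3(BJ)/def2-SVP. C1-C4 has made 36% of its change in bond order at the transition state of the substituted carbon at nitrogen path, and N6-C3 has made 16% of its change in bond order. Set side by side, at the transition state of the substituted carbon at nitrogen path, C1-C4 is further along than N6-C3. Turning to the other saddle point, C1-C3 has made 29% of its change in bond order at the transition state of the substituted carbon at carbon path, and N6-C4 has made 29% of its change in bond order. Read the same way, C1-C3 and N6-C4 are about equally far along at the transition state of the substituted carbon at carbon path.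

Where do these saddle points stand on the road from the separate molecules to the ring? The transition state is early in both paths.

How do the two products compare in energy? The reaction energy in electronic energy between the separate, relaxed molecules of the two sides at ωB97M-V/def2-TZVP//B3LYP-D3(BJ)/def2-SVP in the gas phase on the substituted carbon at nitrogen path, -58.6 kcal/mol, and that on the substituted carbon at carbon path, -59.3 kcal/mol, are about the same.

One question remains: how do the same two saddle points look at the level that supplied the geometries? There, the barrier in electronic energy above the separated molecules at B3LYP-D3(BJ)/def2-SVP in the gas phase on the substituted carbon at nitrogen path, 2.4 kcal/mol, is lower than that on the substituted carbon at carbon path, 6.2 kcal/mol.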